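What stands at the reacting atoms of `N#CC[C@H:6]1[CH2:8][C:7](=O)[CH2:5]1>>N#CC[CH:6]=[CH2:5].O=[C:7]=[CH2:8]`? The four-membered ring of `N#CC[CH:6]1[CH2:8][C:7](=O)[CH2:5]1` holds C5, C6, C7 and C8. C7 bears the carbonyl oxygen, and its ring neighbours are the methylene carbons C5 and C8. C6, bonded to both C5 and C8, bears one hydrogen and a cyanomethyl group.

The step drawn here, read from left to right, is a [2+2] cycloreversion of a cyclobutanone to a ketene and an alkene.

Which bonds of the ring break? C8-C6 breaks and C5-C7 breaks, and these two bonds share no atom.

What is new in the products? C6-C5 rises to a double bond in `[CH2:5]=[CH:6]CC#N`, where C6 bears the cyanomethyl group and one hydrogen, and C5 bears two hydrogens. C8-C7 rises to a double bond in `[CH2:8]=[C:7]=O`, where C8 bears two hydrogens and C7 bears only C8 and the oxygen.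

Geometries from B3LYP-D3(BJ)/def2-SVP; on them electronic energies in the gas phase, barriers from the reactant at its lowest located minimum. This step's barrier is 54.2 kcal/mol at B3LYP/def2-SVP and 53.5 kcal/mol at B3LYP-D3(BJ)/def2-SVP: it moves by -0.7 kcal/mol. For that change the class's median is -0.8 kcal/mol over 44 steps computed alike; eight of ten lie between -1.3 kcal/mol and -0.3 kcal/mol; this step lies inside that span. The barrier at B3LYP-D3(BJ)/def2-SVP of a next step computed alike is estimated by its barrier at B3LYP/def2-SVP with the class's median added, give or take 0.5 kcal/mol: it held in eight of ten or more of these steps. Left as it stands, this step's 54.2 kcal/mol at B3LYP/def2-SVP lies 0.7 kcal/mol from its barrier at B3LYP-D3(BJ)/def2-SVP; with the median added the sum reads 53.4 kcal/mol and misses by 0.1 kcal/mol: within the allowance. This step is itself among the 44 steps counted.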